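Question: which bonds change in `COC(=O)[C:2](/[CH:8]=[CH:7]/C(=O)N(C)C)=[N+:6]=[N-:4]>>COC(=O)[C:2]1=[CH:8][C@H:7](C(=O)N(C)C)[N:4]=[N:6]1`, and how does the barrier of this step bear on a further step of its class?

C2, the diazo carbon, carries the methyl ester group and is bonded to C8 of the alkene, while C7, the other alkene carbon, carries the dimethylamide group and one hydrogen. The step drawn here, read from left to right, is a 1,5-electrocyclisation of a vinyldiazo compound to a 3H-pyrazole. In the open-chain reactant, C2 is doubly bonded to N6, which bears the formal positive charge, and N6 is doubly bonded to the terminal N4, which bears the formal negative charge. C8 carries one hydrogen, and the alkene is drawn trans, with C2 and the amide carbon on opposite sides. C7-N4 forms, and this new bond closes a five-membered ring of C2, C8, C7, N4 and N6. C7-C8 drops to a single bond. C2-C8 rises to a double bond, and C2-N6 drops to a single bond. In the product, C7 is a stereocentre drawn with one configuration, bearing hydrogen, the amide carbon, C8 and N4. N4 and N6 carry no formal charges there.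

The structures are the gas-phase ones throughout, and a solvent model is laid on them in single-point calculations; a barrier is counted from the reactant at its lowest located minimum; the barriers told here are electronic energies, all at B3LYP-D3(BJ)/def2-SVP. This step's barrier is 28.0 kcal/mol in a conductor-like polarizable continuum model of acetonitrile and 27.1 kcal/mol in the SMD (solvation model based on density) continuum model of acetonitrile, and the shift is -0.9 kcal/mol. Across the 97 steps counted in this class, this change of model moves the barrier by -0.6 kcal/mol in the median; -0.7 kcal/mol to -0.3 kcal/mol covers eight of ten steps; this step, itself counted, lies below that span. If a further step of this class is in question, take 0.6 kcal/mol off its barrier in the conductor-like model of acetonitrile to estimate the one in the SMD model of acetonitrile; that estimate has a margin of 0.3 kcal/mol, the farthest that the span runs from its median; that margin is on the change of model alone. Carried out on this step, the rule gives 28.0 kcal/mol less 0.6 kcal/mol, that is 27.4 kcal/mol, while the SMD model of acetonitrile gives 27.1 kcal/mol, and that leaves 0.3 kcal/mol, inside the margin; the barrier in the conductor-like model of acetonitrile, left as it is, lies 0.9 kcal/mol from the value computed in the SMD model of acetonitrile; the margin goes by the span's longer side, so a step past the end that lies nearer the median may still be inside it.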